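`C[CH:2]=[N+:1]=[N-:7].C/[CH:5]=[CH:6]/C1CCCC1`

The ring of reacting atoms at the saddle point of this step holds five atoms, C2, N1, N7, C5 and C6, and the step is drawn as `C[CH:2]=[N+:1]=[N-:7].C/[CH:5]=[CH:6]/C1CCCC1>>C[C@H:2]1[N:1]=[N:7][C@H:5](C)[C@H:6]1C1CCCC1`. Two molecules stand on the left. In `C[CH:2]=[N+:1]=[N-:7]`, C2 carries a methyl group and is bound to N1, which is bound in turn to N7 at the end of the chain. In `C/[CH:5]=[CH:6]/C1CCCC1`, the double bond C6-C5 has a methyl group on C5 and a cyclopentyl group on C6. Reading the two sides against each other, C2-C6 forms and N7-C5 forms, so two new bonds join the molecules. C2-N1 drops to a single bond, and C6-C5 drops to a single bond. The molecule on the right, `C[C@H:2]1[N:1]=[N:7][C@H:5](C)[C@H:6]1C1CCCC1`, contains a five-membered ring with the two nitrogen atoms side by side. The step drawn here, read from left to right, is a 1,3-dipolar cycloaddition of a diazo compound to an alkene.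

The saddle point and the minima on both sides were optimised at B3LYP-D3(BJ)/def2-SVP, and each other level enters as a single point on those geometries. How high is the barrier for this step, and what number does each of the other levels give for this same saddle point? The level is B3LYP-D3(BJ)/def2-SVP in the gas phase, the energies are given in electronic energy and a barrier is counted from the separated molecules, unless something else is named. The optimised saddle point carries a barrier of 13.5 kcal/mol in electronic energy above the separated molecules at B3LYP-D3(BJ)/def2-SVP in the gas phase. A single point on those geometries comes to a barrier of 16.4 kcal/mol in electronic energy above the separated molecules at B3LYP-D3(BJ)/def2-TZVP//B3LYP-D3(BJ)/def2-SVP in the gas phase. A second single point, which changes the name of the method as well, returns a barrier of 17.2 kcal/mol in electronic energy above the separated molecules at ωB97M-V/def2-TZVP//B3LYP-D3(BJ)/def2-SVP in the gas phase.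

Now the reaction energies, taken in the same sequence of levels. The optimised structures of the step carry a -34.3 kcal/mol reaction energy in electronic energy between the separate, relaxed molecules of the two sides at B3LYP-D3(BJ)/def2-SVP in the gas phase. The single point that keeps the name of the method gives a -29.8 kcal/mol reaction energy in electronic energy between the separate, relaxed molecules of the two sides at B3LYP-D3(BJ)/def2-TZVP//B3LYP-D3(BJ)/def2-SVP in the gas phase. The remaining single point gives a -40.8 kcal/mol reaction energy in electronic energy between the separate, relaxed molecules of the two sides at ωB97M-V/def2-TZVP//B3LYP-D3(BJ)/def2-SVP in the gas phase.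

How far does each barrier stand from the value at the level of the geometry? Set against B3LYP-D3(BJ)/def2-SVP, B3LYP-D3(BJ)/def2-TZVP//B3LYP-D3(BJ)/def2-SVP raises the barrier, counted from the separated molecules, by 2.9 kcal/mol; both barriers are in electronic energy in the gas phase. For the remaining level, set against B3LYP-D3(BJ)/def2-SVP, ωB97M-V/def2-TZVP//B3LYP-D3(BJ)/def2-SVP raises the barrier, counted from the separated molecules, by 3.7 kcal/mol; both barriers are in electronic energy in the gas phase.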